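Reading this like any scheme, I start with the groups at the reacting atoms: in `CC[C:8](=[O:6])[CH-:3][N+:9]#[C:2]C1CCCC1>>CC[c:8]1[o:6][c:2](C2CCCC2)[n:9][cH:3]1`, a cyclopentyl ring sits on C2 and an ethyl group sits on C8. As drawn, from left to right, this step is a ring closure of a C-acyl nitrile ylide to an oxazole. The left side is one molecule with a carbonyl group, in which C8 carries O6 and joins C3, the carbon with one hydrogen and the formal minus charge. Next to C3 stands N9 with the formal plus charge, tied to C2 by a triple bond. The two charges sit on neighbouring atoms, so the left side is neutral overall. The right side is also a single molecule, an oxazole with the same atoms and no formal charges. It is a five-membered ring with one oxygen and one nitrogen in it. The one new bond runs from the carbonyl oxygen O6 to the triple-bonded carbon C2, and C2-O6 closes the ring. That ring runs O6, C2, N9, C3, C8 and back to O6. No drawn bond breaks outright; the change elsewhere lies in how the bonds are drawn. C8-O6 drops to a single bond. C3-C8 rises to a double bond. C2-N9, triple on the left, is drawn double in the ring.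

Throughout this class one molecule becomes another; both reaction energies are differences between the reactant and the product, each at its lowest located minimum, product side less reactant side; a single level serves throughout, B3LYP-D3(BJ)/def2-SVP in the gas phase, for geometries and harmonic frequencies too; the free energies refer to 298.15 K and to ideal gases at 1 atm each; by the entropy term is meant minus the temperature times the step's change of entropy: plus where entropy falls, minus where it rises. The electronic reaction energy of this step, -37.6 kcal/mol, becomes -33.7 kcal/mol in free energy: the correction amounts to +3.9 kcal/mol. The correction splits into +1.5 kcal/mol from zero-point energy and thermal enthalpy and +2.4 kcal/mol from the entropy term. For the 17,607 computed steps of whatever class in which one molecule becomes another, the largest with 26 non-hydrogen atoms, the median correction is +0.1 kcal/mol, four in five from -1.6 kcal/mol to +3.1 kcal/mol; for any such step of a class not counted here the rule by the count of molecules lets the electronic reaction energy stand as the estimate; margin 3.0 kcal/mol. The 54 steps counted for this class have their median correction at +4.0 kcal/mol, and four in five of the corrections lie between +2.9 kcal/mol and +4.7 kcal/mol; the step told here stands inside that range. Knowing the class sharpens the estimate: add 4.0 kcal/mol to the electronic reaction energy of a further step to reach the one in free energy, margin 1.1 kcal/mol, and at least four in five of the counted corrections lie that near the median; neither margin says how accurate a reaction energy is at this level: each measures the spread of the correction. On this step the rule by the count of molecules adds nothing: -37.6 kcal/mol against -33.7 kcal/mol computed, 3.9 kcal/mol apart, outside the count's margin of 3.0 kcal/mol. By the class's rule the estimate is -37.6 kcal/mol plus 4.0 kcal/mol, or -33.6 kcal/mol: a gap of 0.1 kcal/mol to the computed -33.7 kcal/mol, inside that rule's margin of 1.1 kcal/mol; here the class's rule comes nearer. This step's electronic reaction energy is better taken from ωB97M-V/def2-TZVP, which on the same geometries gives -46.3 kcal/mol.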